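The reactant `CC(C)=C(N)/C=C\N` is an open chain of four reacting carbons, labelled in `C[C:6](C)=[C:5](N)/[CH:1]=[CH:4]\N`. C6 at one end bears two methyl groups. Its neighbour C5 bears an amino group. C1 carries only a hydrogen, and C4 at the other end bears the second amino group. The double bond between C1 and C4 is drawn cis.

Which bonds must change? The product `C[C:6]1(C)[C:5](N)=[CH:1][C@H:4]1N` is a ring of four carbons, so the two ends of the chain have to join. C6-C4 forms. C5-C6 drops to a single bond, C5-C1 rises to a double bond, and C1-C4 drops to a single bond. The reacting atoms form a ring of four atoms at the transition state.

What would one expect from the structures alone? The forecaster reasoned that two double bonds are traded for one single bond and one double bond inside a small ring. It reasoned that the product should therefore lie above the reactant, and that the transition state should be displaced toward the product. The forecaster argued that the amino group on C4 would point toward the end with the two methyl groups, and that joining these two substituted carbons should add to the cost. The forecaster thought that the amino group on C5 would hold the open chain down in energy, and that part of this would be lost on closure. The forecaster expected a single transition state with no intermediate on the way.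

Two conventions are needed for what comes next. For the energies, energies are given in electronic energy at B3LYP-D3(BJ)/def2-SVP in the gas phase, unless something else is named, and a barrier is counted from the minimum at the reactant end of the path. For the bonding, by bond order is meant the Wiberg bond order in the IAO basis, by charge the IAO charge.

How high is the climb? The calculation gives a 52.1 kcal/mol barrier in electronic energy above the minimum at the reactant end of the path at B3LYP-D3(BJ)/def2-SVP in the gas phase. Beside it stands a 54.0 kcal/mol barrier in electronic energy above the minimum at the reactant end of the path at ωB97M-V/def2-TZVP//B3LYP-D3(BJ)/def2-SVP in the gas phase. On the height, the blind forecast of 40.0 kcal/mol for the barrier in electronic energy above the minimum at the reactant end of the path at B3LYP-D3(BJ)/def2-SVP in the gas phase came out 12.1 kcal/mol too low.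

Where do the two ends of the chain stand near the top? The distance between them and the bond order of the new bond are the things to look at there. The calculation shows that at 50% of the stretch of the path in which the bonds change the electronic energy at B3LYP-D3(BJ)/def2-SVP in the gas phase is 52.0 kcal/mol above the minimum at the reactant end of the path, with C6-C4 at 2.23 Å (bond order 0.49).

Where on this stretch is the saddle point itself? According to the calculation, the transition state lies at 49% of the stretch of the path in which the bonds change. On its position, the blind forecast that the transition state would be late does not hold: judged by how far the bond changes have come, the transition state is central.

What remains to be looked at is the product end, where the ring should be about closed. There the calculation shows that at 99% of the stretch of the path in which the bonds change the electronic energy at B3LYP-D3(BJ)/def2-SVP in the gas phase is 28.3 kcal/mol above the minimum at the reactant end of the path, with C6-C4 at 1.74 Å (bond order 0.87).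

Is there any resting place between the two ends of the path? On the shape of the path, the blind forecast that the path would run in one stage holds: the path runs in one stage.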